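`c1ccc([C:7]([CH:10]=[C:3]=[O:8])=[O:2])cc1.COC[CH:6]=[O:5]>>COC[C@H:6]1[O:2][C:7](c2ccccc2)=[CH:10][C:3](=[O:8])[O:5]1`

`Cl[C:7]([CH:10]=[C:3]=[O:8])=[O:2].COC[CH:6]=[O:5]>>COC[C@H:6]1[O:2][C:7](Cl)=[CH:10][C:3](=[O:8])[O:5]1`

The two reactions shown share their class: either one, taken from left to right as drawn, is a [4+2] cycloaddition of an alpha-oxoketene with a carbonyl compound to a 1,3-dioxin-4-one.

The single change between the two structures is one group on C7: a phenyl ring in the phenyl member, a chlorine atom in the chloro member. On the left-hand side of each member stand two molecules. One is the alpha-oxoketene, an open chain in which C7 carries O2 as a carbonyl oxygen and is joined to C10, with C10 double-bonded to C3 and C3 double-bonded to O8. The other, the same in both members, is methoxyacetaldehyde, whose carbonyl group is made up of C6 and O5. On the right-hand side of each member stands one molecule, with a six-membered ring that holds two ring oxygens. Round that ring the atoms run O2, C7, C10, C3, O5, C6.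

The right-hand side has two new bonds: O2-C6 forms and C3-O5 forms. No pair of atoms bonded on the left is parted on the right, but O2-C7 drops to a single bond, C6-O5 drops to a single bond and C10-C3 drops to a single bond, while C7-C10 rises to a double bond. The changed group stands on C7 on both sides of each reaction, and C7 is itself an atom whose bonds change. C7 carries neither new bond: O2, one end of O2-C6, is its neighbour, and C3, one end of C3-O5, lies beyond C10.

A reaction energy is, for both members, the difference between the separate, relaxed molecules of the two sides, left-hand side subtracted from right-hand side; the same structures, those optimised at B3LYP-D3(BJ)/def2-SVP, are used at both levels; a difference of 1.0 kcal/mol or less is too close to call; above that, the lower reaction energy is the more negative or less positive one; only the level changes; the reaction energies stay electronic and in the gas phase.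

The phenyl member's reaction energy at M06-2X/def2-TZVP amounts to -35.2 kcal/mol, the chloro member's to -25.3 kcal/mol; the difference comes to 9.9 kcal/mol, and the lower value belongs to the phenyl member.

For the reaction energy at ωB97M-V/def2-TZVP the calculation returns -33.2 kcal/mol for the phenyl member and -23.1 kcal/mol for the chloro member: a difference of 10.1 kcal/mol, and the phenyl member lies lower.

The difference, the chloro member's reaction energy less the phenyl member's, is what a formal exchange would cost or give: the chloro member's reaction forwards together with the phenyl member's backwards.

Putting ωB97M-V/def2-TZVP in place of M06-2X/def2-TZVP shifts the phenyl member's reaction energy by +2.0 kcal/mol and the chloro member's by +2.2 kcal/mol; that takes the difference from +9.9 kcal/mol to +10.1 kcal/mol: a change of 0.2 kcal/mol.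

In this class, where 828 pairs of 470 reactions are counted, the median shift of a reaction energy is 1.9 kcal/mol in size, the median change of a difference 0.3 kcal/mol; eight in ten differences change by 0.5 kcal/mol or less; ranking is possible at M06-2X/def2-TZVP for 571 pairs: at ωB97M-V/def2-TZVP the ranking comes out the same in 531, opposite in none, too close to call in 40; the pairs counted for the class include this pair.

In the case of one more pair from this class, take the difference at ωB97M-V/def2-TZVP to be its value at M06-2X/def2-TZVP: within 0.5 kcal/mol of that value eight times out of ten; in 531 of the 571 ranked pairs the lower member stays the same; one reaction energy alone shifts by 1.9 kcal/mol in the median, at least double the 0.3 kcal/mol of a difference; the 0.5 kcal/mol reflects how the differences scatter, not how accurate either level is.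

For this pair the rule is off by 0.2 kcal/mol, a miss within the 0.5 kcal/mol that covers eight pairs in ten; the phenyl member stays the lower member, at M06-2X/def2-TZVP and at ωB97M-V/def2-TZVP.

How often such an estimate holds was counted on some computed cases of the class; for further cases it may hold less often.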